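`O=[S@:8](c1ccccc1)[O:9][CH2:4][C:5](c1ccoc1)=[CH2:1]`

Five reacting atoms make up the ring in which the bonds change at the transition state: S8, O9, C4, C5 and C1, in the step `O=[S@:8](c1ccccc1)[O:9][CH2:4][C:5](c1ccoc1)=[CH2:1]>>O=[S:8](c1ccccc1)([CH2:1][C:5](c1ccoc1)=[CH2:4])=[O:9]`.

The step drawn here, read from left to right, is a [2,3] rearrangement of an allyl sulfinate to an allyl sulfone.

Which bonds have to change? Comparing the two drawings settles this. C4-O9 breaks and C1-S8 forms. Around the ring the drawn bonds shift as well: C1-C5 drops to a single bond, C5-C4 rises to a double bond, and O9-S8 rises to a double bond. Sulfur keeps its phenyl ring and its oxo oxygen on both sides. C5 stands at the centre of the three-carbon unit and carries a furan ring, with a methylene group on either side of it. One methylene, C4, starts out bound to O9. The other, C1, starts out as the open end of the double bond.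

How far apart are the reacting atoms at the saddle point? The optimised structure has 2.54 Å for C1-S8 and 2.05 Å for C4-O9 at the transition state. For comparison, the reactant has C4-O9 at 1.43 Å at the reactant end of the path, and the product has C1-S8 at 1.84 Å at the product end of the path.

Does the new bond build up in pace with the loss of the old one, or does one of them run in front? The charges are IAO charges and the bond orders are of Wiberg's kind, in the IAO basis, at B3LYP-D3(BJ)/def2-SVP. C1-S8 has made 30% of its change in bond order at the transition state, and C4-O9 has made 61% of its change in bond order. Along the path C1-S8 lags behind C4-O9.

Where between the two ends does this point stand, and is there any intermediate stop on the way? The two forming and breaking bonds have made 46% of their change in bond order on average at the transition state, and the saddle point is central. The path has a single stage.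

What happens to the charge on the sulfinate oxygen as it parts from carbon? The path leads from O9 with a charge of -0.57 e at the reactant end of the path to O9 with a charge of -0.75 e at the transition state. And on the sulfur that it stays bound to? Here the path leads from S8 with a charge of 1.23 e at the reactant end of the path to S8 with a charge of 1.45 e at the transition state.

How high is the climb to this point? Energies are given in electronic energy at ωB97M-V/def2-TZVP//B3LYP-D3(BJ)/def2-SVP in the gas phase and a barrier is counted from the reactant at its lowest located minimum, unless something else is named. The calculation arrives at a barrier of 39.8 kcal/mol above the reactant at its lowest located minimum, in electronic energy at ωB97M-V/def2-TZVP//B3LYP-D3(BJ)/def2-SVP in the gas phase.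

Where does the step end? It closes with a reaction energy that comes to -10.6 kcal/mol between the reactant and the product, each at its lowest located minimum, in electronic energy at ωB97M-V/def2-TZVP//B3LYP-D3(BJ)/def2-SVP in the gas phase.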